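`[Pd+:2](<-[OH:3][B-:1]1([c:5]2ccc(F)cc2)OCCO1)([c:6]1cccc(c1C)NC(=O)N/N=C/c1ccc(cc1)N(C)C)<-[P:4](C(C)(C)C)(C(C)(C)C)C(C)(C)C>>[Pd:2]([c:6]1c(C)c(ccc1)NC(N/N=C/c1ccc(cc1)N(C)C)=O)(<-[P:4](C(C)(C)C)(C(C)(C)C)C(C)(C)C)([c:5]1ccc(cc1)F)<-[OH:3][B:1]1OCCO1`

Begin at the far end, at the dimethylamino group on its benzene ring. Walk along the imine carbon, the two linked nitrogens and the urea carbonyl to the second aryl ring, where a methyl group stands beside C6, the carbon bonded to Pd2. What else holds on to the metal? The phosphine is tri-tert-butylphosphine, bound through P4. The hydroxyl oxygen O3 also sits on Pd2 and leads to the negatively charged B1, which carries a five-membered ring with two oxygens and a fluorophenyl group. At the start C5 is bound to B1 and already reaches the fourth site on Pd2. What happens next? The step is a transmetalation from boron to palladium. Pd2-C5 forms and C5-B1 breaks. This is a single step of the cycle, from a complex treated as formed. Every figure in the results has one origin. The coordinates and energies rest on a neural network potential, OrbMol v2.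

The forecaster saw only this drawing and judged that C5 had already made much of its approach to the empty site opposite P4. The ring through Pd2, O3, B1 and C5 was expected to hold together while the aryl slid across, with little reorganisation. The weak, electron-rich bond from C5 to boron and the strongly electrophilic palladium both favoured an easy step. Against them stood the strong donor P4 opposite the incoming carbon, the crowded tert-butyl groups and the electron-withdrawing fluorine. The forecaster therefore settled on a modest barrier, with the new bond nearly formed at the saddle point and the bond to boron stretched. The neutralised charges and trigonal boron promised a clearly downhill step, even with O3 left as a weak donor opposite C6.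

What did the calculation find? The potential was fitted to ωB97M-V with def2-TZVPD. Take the two bonds first. At the top of the barrier Pd2-C5 reads 2.14 Å; it is 2.37 Å in the starting form and 2.03 Å in the final form. For the forming bond at the saddle point the forecast was 2.20 Å, 0.06 Å too long. In the starting form C5-B1 is 1.64 Å, at the top of the barrier 2.00 Å. The forecast of 1.90 Å for the breaking bond at the saddle point came out 0.10 Å too short. And the metal's surroundings? At the top of the barrier C5 stands opposite P4, and O3 opposite C6. At the top of the barrier the angle C5-Pd2-O3 comes to 77°; it is 67° in the starting form and 82° in the final form, and in the starting form the angle C6-Pd2-O3 is 165°, at the top of the barrier 162°, in the final form 162°. In the starting form Pd2-O3 is 2.17 Å, at the top of the barrier 2.22 Å, and Pd2-C6 passes from 1.97 Å through 1.97 Å at the top of the barrier to 1.98 Å. What about boron? In the starting form the total of the angles between the oxygens at B1 is 325°, at the top of the barrier 342°, in the final form 360°. And the energy? Barriers count from the starting minimum, in gas-phase electronic energy. The step climbs a 9.0 kcal/mol barrier. The barrier comes from a single initial conformer. The forecast of 9.0 kcal/mol for the barrier met the computed value. The second minimum sits 2.6 kcal/mol below the first, and the final form faces a barrier of 11.6 kcal/mol for the way back. The guess of -9.0 kcal/mol for the end minus the start ended up 6.4 kcal/mol too low.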